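Look at the two molecules before anything else. The diene is `N#C[C:4]1=[CH:1]CC[CH:8]=[CH:5]1`, a six-membered ring that holds two conjugated double bonds and two saturated carbons. The cyano group sits on C4, an inner carbon of the diene. C1 is the terminus bonded directly to C4. C8 is the other terminus, and C5 stands between it and C4. The partner is formaldehyde, `[CH2:3]=[O:2]`, with a methylene carbon C3 and an oxygen O2.

What has to happen? Each end of the carbonyl group bonds to one terminus of the diene, and a bicyclic ether results. Here is the fork. On path 1, C1-C3 forms and C8-O2 forms, which leads to `N#C[C:4]1=[CH:5][C@H:8]2CC[C@@H:1]1[CH2:3][O:2]2`. On path 2, C8-C3 forms and C1-O2 forms, which leads to `N#C[C:4]1=[CH:5][C@@H:8]2CC[C@H:1]1[O:2][CH2:3]2`. On either path the bond between C4 and C5 rises to a double bond, while the two old double bonds of the diene and the carbonyl bond each drop to a single bond. You see that the paths differ only in which way round formaldehyde is laid across the diene.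

Which orientation would you pick from the drawing alone? A forecaster who saw only the structures reasoned that the cyano group would draw electron density out of the diene unevenly. It reasoned that C1 should be the depleted terminus, and that C8 should keep its nucleophilic character. The forecaster thought that the carbon-carbon bond would be the sensitive contact, with the oxygen expected to close tolerantly onto the other terminus. The forecaster argued that path 2 would pair the nucleophilic C8 with the electrophilic C3, and that path 1 would force a mismatched pair. The forecaster expected that path 2 would have the lower barrier by a moderate margin.

A word on conventions before the answer: energies are given in electronic energy at ωB97M-V/def2-TZVP//B3LYP-D3(BJ)/def2-SVP in the gas phase, unless something else is named, and a barrier is counted from the separated molecules. On the ranking, the blind forecast that path 2 would have the lower barrier holds: the barrier in electronic energy above the separated molecules at ωB97M-V/def2-TZVP//B3LYP-D3(BJ)/def2-SVP in the gas phase on path 1, 21.5 kcal/mol, is higher than that on path 2, 20.2 kcal/mol. As for the size of the difference, the blind forecast of 2.0 kcal/mol for the gap by which path 2 would lie below the other, both barriers taken in electronic energy above the separated molecules at ωB97M-V/def2-TZVP//B3LYP-D3(BJ)/def2-SVP in the gas phase, came out 0.7 kcal/mol too large, which counts as a hit.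

Now follow each path to its saddle point. How close have the partners come? The optimised structure shows 2.03 Å for C1-C3 and 2.09 Å for C8-O2 at the transition state of path 1. To say how far these bonds have come you need a measure, and the bond orders are of Wiberg's kind, in the IAO basis, at B3LYP-D3(BJ)/def2-SVP. By that measure C1-C3 has covered 47% of the way to its product bond order at the transition state of path 1, and C8-O2 has covered 32% of the way to its product bond order. In the calculation's classification, the transition state of path 1 is early.

Turn the formaldehyde round and ask again. The saddle point has 2.08 Å for C8-C3 and 2.02 Å for C1-O2 at the transition state of path 2. Here C8-C3 has covered 44% of the way to its product bond order, and C1-O2 has covered 36% of the way to its product bond order. On its place along the way, the transition state of path 2 is central.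

Do the products tell the paths apart? For the two bicyclic ethers, the reaction energy in electronic energy between the separate, relaxed molecules of the two sides at ωB97M-V/def2-TZVP//B3LYP-D3(BJ)/def2-SVP in the gas phase on path 1, -24.8 kcal/mol, and that on path 2, -24.9 kcal/mol, are about the same.

And what do the barriers look like at the level of the geometries themselves? There the barrier in electronic energy above the separated molecules at B3LYP-D3(BJ)/def2-SVP in the gas phase on path 1, 15.7 kcal/mol, and that on path 2, 15.0 kcal/mol, are about the same.

That leaves the verdict from the common zero. Computed side by side, the barrier in electronic energy above the separated molecules at ωB97M-V/def2-TZVP//B3LYP-D3(BJ)/def2-SVP in the gas phase of path 2 lies 1.3 kcal/mol below that of path 1. On that count, path 2 is favoured over path 1, of the paths computed.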